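`O=[S@:4]1[CH2:3][CH:2]=[CH:9][C@H:1](C(F)(F)F)[O:5]1`

C1 carries the trifluoromethyl group and one hydrogen, and its two ring bonds run to O5 and C9 in the sultine `O=[S@:4]1[CH2:3][CH:2]=[CH:9][C@H:1](C(F)(F)F)[O:5]1`. S4, in the same six-membered ring, carries an oxo oxygen outside the ring and is bonded to O5 and to C3, a methylene carbon. C2 and C9 are the two alkene carbons between C3 and C1, each with one hydrogen. S4 and C1 are both drawn as stereocentres.

The product side holds sulfur dioxide `O=[S:4]=[O:5]` and the diene `FC(F)(F)/[CH:1]=[CH:9]/[CH:2]=[CH2:3]`.

The step drawn here, read from left to right, is a retro-hetero-Diels-Alder loss of sulfur dioxide from a sultine to a diene.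

Which bonds are gone? C3-S4 breaks and C1-O5 breaks, and the ring is open at both places.

What is new on the product side? No pair of atoms that is unbonded in the sultine is bonded in the products. O5-S4 rises to a double bond, and S4 stands with two oxygens alone. C3-C2 rises to a double bond, C9-C1 rises to a double bond, and C2-C9 drops to a single bond.

How is the diene drawn? C3 is its methylene end, and C9-C1 is drawn trans, with the trifluoromethyl group opposite C2.

Electronic energies in the gas phase are used throughout; both levels are run on one set of geometries, from B3LYP-D3(BJ)/def2-SVP; reaction energies are differences between the separate, relaxed molecules of the two sides.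

At B3LYP/def2-SVP this step's reaction energy is 5.5 kcal/mol; at B3LYP-D3(BJ)/def2-SVP it is 12.7 kcal/mol: the reaction energy shifts by +7.2 kcal/mol.

Among the 326 steps counted for this class, the median shift is +7.7 kcal/mol and eight of ten fall between +6.0 kcal/mol and +8.9 kcal/mol; this step, one of those counted, lies inside that span.

For a further step of this class, the reaction energy at B3LYP-D3(BJ)/def2-SVP is estimated as the one at B3LYP/def2-SVP plus 7.7 kcal/mol, give or take 1.7 kcal/mol, that span's farthest reach from its median; the margin tells how well the one level can stand in for the other in this class, not how accurate either is.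

For this step the rule yields 5.5 kcal/mol plus 7.7 kcal/mol, that is 13.2 kcal/mol, against 12.7 kcal/mol at B3LYP-D3(BJ)/def2-SVP; the difference, 0.5 kcal/mol, is inside the margin. Oxidised sulfur needs a larger basis than def2-SVP. On the same geometries the more reliable ωB97M-V/def2-TZVP gives this step a reaction energy of +7.3 kcal/mol.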